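You ask: how high is the barrier for this step, `C[C:10]1=[CH:9][CH2:3][S:4](=O)(=O)[CH2:2][CH:6]=[C:1]1c1ccccn1>>C/[C:10]([CH:9]=[CH2:3])=[C:1](\c1ccccn1)[CH:6]=[CH2:2].O=[S:4]=O`, and where along the path does its transition state stand?

The first thing the forecaster thought on seeing these structures was that sulfur dioxide would leave as a stable, neutral small molecule, and that this should make the loss thermally accessible. Before we follow that thought, let us read the drawing together. The reactant is a ring of seven atoms, one sulfur and six carbons, and the sulfur bears two oxygens. The methyl group sits on C10 and the pyridyl group on C1. C3-S4 and C2-S4 are the two bonds that break, and the sulfur leaves with its two oxygens. In the chain that stays behind, C3-C9 and C6-C2 rise to double bonds and C10-C1 rises to a double bond, while C9-C10 and C1-C6 drop to single bonds. As drawn, from left to right, this step is a cheletropic loss of sulfur dioxide from a 2,7-dihydrothiepine 1,1-dioxide to a hexa-1,3,5-triene whose middle double bond is cis along the chain. In the triene that forms, the chain runs cis through the middle double bond, so the two other groups on that bond, one of them a methyl group, stand cis to each other; whether the bond is labelled E or Z depends only on the priority ranks of its groups.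

Now back to the reasoning from the structures alone. The forecaster reasoned that the floppy ring would accommodate the twisting of the departure, which should keep the barrier down. It argued that the two substituents should each ease the loss a little by supporting the new double bonds. Both carbon-sulfur bonds were expected to be clearly stretched at the saddle point. C2-S4 was expected to stretch a little further than C3-S4, because the side with the pyridyl group should form its new double bond more willingly. The forecaster pictured the two bonds breaking almost in concert, so the transition state would stand central, resembling neither end of the path.

Let us take these points one at a time, beginning with the height of the climb. First a word on how the energies are counted: barriers are counted from the reactant at its lowest located minimum; unless something else is named they are given in enthalpy, in the gas phase, at ωB97M-V/def2-TZVP//B3LYP-D3(BJ)/def2-SVP. For this step the calculation gives a 38.1 kcal/mol barrier in enthalpy above the reactant at its lowest located minimum at ωB97M-V/def2-TZVP//B3LYP-D3(BJ)/def2-SVP in the gas phase. The blind forecast of 28.0 kcal/mol for the barrier in enthalpy above the reactant at its lowest located minimum at ωB97M-V/def2-TZVP//B3LYP-D3(BJ)/def2-SVP in the gas phase lies 10.1 kcal/mol under the calculated value. The balance of the whole step, for comparison, is a reaction energy in enthalpy between the separate, relaxed molecules of the two sides at ωB97M-V/def2-TZVP//B3LYP-D3(BJ)/def2-SVP in the gas phase that comes to 22.8 kcal/mol.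

Next, the geometry of the two bonds to sulfur. The ring as optimised begins with C3-S4 at 1.85 Å at the reactant end of the path, beside C2-S4 at 1.85 Å. Now go to the saddle point, and take one bond at a time. The optimised structure there has C3-S4 at 2.34 Å at the transition state. The forecast of 2.30 Å for C3-S4 is 0.04 Å shorter than the calculated value and counts as a hit. The partner bond on the other side of sulfur appears as C2-S4 at 2.49 Å. The forecast of 2.38 Å for C2-S4 is 0.11 Å shorter than the calculated value and counts as a hit. Side by side, C2-S4 at the transition state, 2.49 Å, is longer than C3-S4, 2.34 Å.

Distances tell only part of the story, so let us also look at the electrons. Here by bond order is meant the Wiberg bond order in the IAO basis, by charge the IAO charge, at B3LYP-D3(BJ)/def2-SVP. For the bonds to sulfur, the bond order of C2-S4 at the transition state, 0.21, is smaller than that of C3-S4, 0.28. Along the carbon chain the same structure carries a bond order of 1.50 for C3-C9 at the transition state and a bond order of 1.58 for C6-C2, at the two ends of the chain. The centre of the chain has a bond order of 1.41 for C10-C1, flanked by a bond order of 1.32 for C9-C10 and a bond order of 1.27 for C1-C6.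

Charges are worth reading in pairs, one atom at a time. The sulfur atom shows a charge of 1.90 e on S4 at the reactant end of the path and a charge of 1.46 e on S4 at the transition state. Its neighbour on one side shows a charge of -0.44 e on C3 at the reactant end of the path and a charge of -0.32 e on C3 at the transition state. On the other side the calculation has a charge of -0.44 e on C2 at the reactant end of the path and a charge of -0.31 e on C2 at the transition state.

That leaves your second question, the place of the transition state on the path. Along the path the bonds change in one stage. C3-S4 stands at 64% of its change in bond order at the transition state, and C2-S4 stands at 72% of its change in bond order. The two breaking bonds have made 68% of their change in bond order on average. As for where the saddle point stands, the blind forecast that the transition state would be central does not hold: the saddle point is late.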